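In the step `C/[N+:4]([O-:1])=[CH:9]/c1ccc(F)cc1.FC(F)(F)C[C:2]#[CH:6]>>C[N:4]1[O:1][C:2](CC(F)(F)F)=[CH:6][C@H:9]1c1ccc(F)cc1`, the bonds to be made are C9-C6 and O1-C2. The step drawn here, read from left to right, is a 1,3-dipolar cycloaddition of a nitrone to an alkyne. On the left, O1 is bonded to N4, and C9, which carries the fluorophenyl group, is joined to N4 by a double bond. The other partner brings C2, which bears the trifluoroethyl group, and the terminal carbon C6, joined by a triple bond. Nothing on the drawing breaks outright: C9-N4 drops to a single bond, and C6-C2, triple on the left, is a double bond on the right. The product holds a ring of five atoms, N4, O1, C2, C6 and C9, with the methyl group on N4.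

The saddle point and the minima on both sides were optimised at B3LYP-D3(BJ)/def2-SVP. At the saddle point the reacting atoms form a ring of five atoms. Every other level in this discussion is a single point on those geometries. How high is the barrier, what is the reaction energy, and how far do these numbers differ from one level to another?

For what comes next, unless something else is named, an energy here is an electronic energy at B3LYP-D3(BJ)/def2-SVP in the gas phase and a barrier is counted from the separated molecules. The reference figure from the calculation is a barrier of 9.7 kcal/mol at B3LYP-D3(BJ)/def2-SVP in the gas phase, in electronic energy, above the separated molecules. Next to it stands a -45.2 kcal/mol reaction energy at B3LYP-D3(BJ)/def2-SVP in the gas phase, in electronic energy, between the separate, relaxed molecules of the two sides.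

What do the levels that keep this basis set give? There are two of them, B3LYP/def2-SVP and PBE0-D3(BJ)/def2-SVP. The former has a barrier of 17.6 kcal/mol at B3LYP/def2-SVP//B3LYP-D3(BJ)/def2-SVP in the gas phase, in electronic energy, above the separated molecules. Beside that barrier stands a -37.6 kcal/mol reaction energy at B3LYP/def2-SVP//B3LYP-D3(BJ)/def2-SVP in the gas phase, in electronic energy, between the separate, relaxed molecules of the two sides. Going from B3LYP-D3(BJ)/def2-SVP to B3LYP/def2-SVP//B3LYP-D3(BJ)/def2-SVP, in electronic energy in the gas phase, raises the barrier, counted from the separated molecules, by 7.9 kcal/mol. The latter has a barrier of 8.3 kcal/mol at PBE0-D3(BJ)/def2-SVP//B3LYP-D3(BJ)/def2-SVP in the gas phase, in electronic energy, above the separated molecules. Paired with it is a -52.5 kcal/mol reaction energy at PBE0-D3(BJ)/def2-SVP//B3LYP-D3(BJ)/def2-SVP in the gas phase, in electronic energy, between the separate, relaxed molecules of the two sides. Going from B3LYP-D3(BJ)/def2-SVP to PBE0-D3(BJ)/def2-SVP//B3LYP-D3(BJ)/def2-SVP, in electronic energy in the gas phase, lowers the barrier, counted from the separated molecules, by 1.4 kcal/mol.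

Next is M06-2X/6-31G(d), with a basis set of its own. This single point yields a barrier of 11.1 kcal/mol at M06-2X/6-31G(d)//B3LYP-D3(BJ)/def2-SVP in the gas phase, in electronic energy, above the separated molecules. For the two sides it yields a -52.2 kcal/mol reaction energy at M06-2X/6-31G(d)//B3LYP-D3(BJ)/def2-SVP in the gas phase, in electronic energy, between the separate, relaxed molecules of the two sides. Going from B3LYP-D3(BJ)/def2-SVP to M06-2X/6-31G(d)//B3LYP-D3(BJ)/def2-SVP, in electronic energy in the gas phase, raises the barrier, counted from the separated molecules, by 1.4 kcal/mol.

The remaining two levels share a basis set: ωB97X-D/def2-TZVP and ωB97M-V/def2-TZVP. What do they give for this saddle point? The former comes to a barrier of 16.5 kcal/mol at ωB97X-D/def2-TZVP//B3LYP-D3(BJ)/def2-SVP in the gas phase, in electronic energy, above the separated molecules. Its counterpart for the two sides is a -44.9 kcal/mol reaction energy at ωB97X-D/def2-TZVP//B3LYP-D3(BJ)/def2-SVP in the gas phase, in electronic energy, between the separate, relaxed molecules of the two sides. Going from B3LYP-D3(BJ)/def2-SVP to ωB97X-D/def2-TZVP//B3LYP-D3(BJ)/def2-SVP, in electronic energy in the gas phase, raises the barrier, counted from the separated molecules, by 6.8 kcal/mol. The latter comes to a barrier of 13.6 kcal/mol at ωB97M-V/def2-TZVP//B3LYP-D3(BJ)/def2-SVP in the gas phase, in electronic energy, above the separated molecules. For the two sides it has a -48.0 kcal/mol reaction energy at ωB97M-V/def2-TZVP//B3LYP-D3(BJ)/def2-SVP in the gas phase, in electronic energy, between the separate, relaxed molecules of the two sides. Going from B3LYP-D3(BJ)/def2-SVP to ωB97M-V/def2-TZVP//B3LYP-D3(BJ)/def2-SVP, in electronic energy in the gas phase, raises the barrier, counted from the separated molecules, by 3.9 kcal/mol.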